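Which bonds change in the step `C/[C:8](=[CH:2]/[C:7](C(F)(F)F)=[O:1])[O:3][C:9](=O)c1cccnc1>>C[C:8](/[CH:2]=[C:7](/C(F)(F)F)[O:1][C:9](=O)c1cccnc1)=[O:3]`, and what does the calculation give for its barrier?

The bond to be made is O1-C9 and the bond to be broken is O3-C9. As drawn, from left to right, this step is a 1,5-shift of an acyl group between the two oxygens of an enol ester of a 1,3-dicarbonyl compound.

The reactant is an enol ester. Its chain runs from the methyl group on C8 through C2, which bears one hydrogen, to C7, which bears the trifluoromethyl group. C8 and C2 share a double bond, C7 carries O1 as a ketone oxygen, and C8 also carries O3, which links the chain to the acyl carbon C9. C9 bears a carbonyl oxygen of its own and a six-membered pyridine ring, joined at a ring carbon with one further ring carbon between it and the ring nitrogen. As drawn, O3 and C7 stand on the same side of the C2-C8 double bond. The pyridine ring, the carbonyl oxygen on C9, the methyl group and the trifluoromethyl group all stay intact through the step.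

Four further bonds change their order within the chain. C7-C2 rises to a double bond and C8-O3 rises to a double bond, while O1-C7 drops to a single bond and C2-C8 drops to a single bond. The product carries the acyl group on O1: C7 now bears the trifluoromethyl group and the ester oxygen O1, and C8 is the carbon of a methyl ketone with O3 as its carbonyl oxygen. As drawn, O1 and C8 stand on the same side of the new double bond.

Electronic energies in the gas phase, barriers from the reactant at its lowest located minimum; both levels on geometries from B3LYP-D3(BJ)/def2-SVP. From M06-2X/def2-TZVP to ωB97M-V/def2-TZVP this step's barrier goes from 20.5 kcal/mol to 17.9 kcal/mol: by -2.6 kcal/mol. In its class, 160 steps computed alike, the same change comes to -2.1 kcal/mol in the median and to between -2.6 kcal/mol and -1.7 kcal/mol in eight of ten: this step lies at the lower edge of that span. A next step of this class computed alike: its barrier at M06-2X/def2-TZVP plus the class's median, give or take 0.5 kcal/mol, is what to expect at ωB97M-V/def2-TZVP: it held in eight of ten or more of these steps. Held against this step: the sum, 18.4 kcal/mol, lies 0.5 kcal/mol from the barrier at ωB97M-V/def2-TZVP, 17.9 kcal/mol: inside the allowance.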